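What happens in the step `[N-:5]=[N+:3]=[O:4].O=C1N(C2CC2)C(=O)[CH:8]=[CH:9]1>>O=C1N(C2CC2)C(=O)[C@H:8]2[N:5]=[N:3][O:4][C@@H:9]12`, and how high is its barrier?

The ring of atoms in which the bonds change has five members at the transition state: O4, N3 and N5 from nitrous oxide, C8 and C9 from the maleimide.

Take the two partners as drawn. Nitrous oxide is a chain of three atoms: N3 stands in the centre and bears the formal positive charge, N5 stands at one end and bears the formal negative charge, and O4 stands at the other end. The maleimide offers one carbon-carbon double bond, C9-C8, inside a five-membered imide ring. C8 and C9 each carry one hydrogen and one carbonyl carbon. The imide ring is symmetric as drawn, so nothing distinguishes C8 from C9 in the reactant. The cyclopropyl group sits on the imide nitrogen, and no bond changes there.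

Now the bookkeeping. A new ring can close only if each end of the chain binds one alkene carbon. Two bonds form: O4-C9 and N5-C8. O4-N3 drops to a single bond. C9-C8 drops to a single bond as well. N5 and N3 are drawn with a double bond between them on both sides of the arrow, and the formal charges of the chain are gone in the product. A count of valences closes the check: O4 holds two single bonds, N5 holds one double and one single bond, and C8 and C9 each hold four bonds. The product `O=C1[C@H:8]2[N:5]=[N:3][O:4][C@H:9]2C(=O)N1C1CC1` thus has a new five-membered ring made of C8, N5, N3, O4 and C9, fused to the imide ring through the carbon pair of the former alkene.

No structure was relaxed in a solvent: each number there rests on single points at the gas-phase geometries and is set against the gas phase; energies are electronic, at B3LYP-D3(BJ)/def2-SVP, the barrier counted from the complex of the two partners; 0.5 kcal/mol or less counts as about the same. For this addition the calculation gives a barrier of 28.2 kcal/mol in the gas phase. In acetonitrile the conductor-like model lowers the barrier by 0.1 kcal/mol and SMD lowers it by 0.4 kcal/mol: both count as about the same as in the gas phase. In toluene the conductor-like model leaves the barrier unchanged to the tenth of a kcal/mol and SMD raises it by 0.1 kcal/mol: both count as about the same as in the gas phase. Between the two solvents in the conductor-like model the barrier differs by 0.1 kcal/mol, which counts as about the same. The charges are IAO charges. The labelled atoms are N5, N3 and O4 of the nitrous oxide chain and C8 and C9 of the maleimide: at them O4-C9 and N5-C8 form, O4-N3 drops to a single bond and C9-C8 drops to a single bond. The labelled atoms bear 0.28 e less charge, whatever its sign, at the transition state than at the reactant end of the path. In every 100 steps computed alike whose labelled atoms bear over 0.10 e less charge, signs aside, at the transition state, acetonitrile in the conductor-like model lowers the barrier in 31, raises it in 33 and leaves it about the same in 36: this step belongs to the 36 with about the same barrier; in SMD acetonitrile leaves this step's barrier about the same.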